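`CN(C)[c:7]1o[cH:4][c:6](C)[n:8]1`

One bond has to be made: C7-C4 forms, joining two carbon atoms that stand across the ring from each other. No bond is broken as drawn. The starting material is `CN(C)[c:7]1o[cH:4][c:6](C)[n:8]1`, a five-membered ring that holds one oxygen atom and N8, with a dimethylamino group on C7 and a methyl group on C6. The product is `CN(C)[C:7]12O[CH:4]1[C:6](C)=[N:8]2`.

What happens to the ring bonds around the new link? C6-C4 drops to a single bond. C6-N8 rises to a double bond. C7-N8 drops to a single bond. The new link divides the old ring, so the product as drawn holds two small fused rings.

What shape does the saddle point have? The reacting atoms C4 and C7 form a ring of three atoms there with the bridging oxygen.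

How high is the climb, and how is it counted? On the convention, barriers are counted from the minimum at the reactant end of the path; unless something else is named they are given in electronic energy, in the gas phase, at B3LYP-D3(BJ)/def2-SVP. The saddle point and the minima on both sides were optimised at that level, and every other level is a single point on those structures. For the ring closure the calculation finds a barrier of 83.4 kcal/mol in electronic energy above the minimum at the reactant end of the path at B3LYP-D3(BJ)/def2-SVP in the gas phase.

Where does the path end? The product minimum comes with a reaction energy of 74.9 kcal/mol in electronic energy between the minima at the two ends of the path at B3LYP-D3(BJ)/def2-SVP in the gas phase.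

What remains when the dispersion term is left out? The closure then has a barrier of 83.5 kcal/mol in electronic energy above the minimum at the reactant end of the path at B3LYP/def2-SVP//B3LYP-D3(BJ)/def2-SVP in the gas phase. As for the term itself, at B3LYP-D3(BJ)/def2-SVP, in electronic energy, the D3(BJ) dispersion term moves the barrier, counted from the minimum at the reactant end of the path, by 0.1 kcal/mol, which counts as about the same. The two ends of the path are then separated by a reaction energy of 75.0 kcal/mol in electronic energy between the minima at the two ends of the path at B3LYP/def2-SVP//B3LYP-D3(BJ)/def2-SVP in the gas phase.

What does the third level say of the same saddle point? Its single points put the closure at a barrier of 78.8 kcal/mol in electronic energy above the minimum at the reactant end of the path at ωB97M-V/def2-TZVP//B3LYP-D3(BJ)/def2-SVP in the gas phase. Between the ends of the path they leave a reaction energy of 68.9 kcal/mol in electronic energy between the minima at the two ends of the path at ωB97M-V/def2-TZVP//B3LYP-D3(BJ)/def2-SVP in the gas phase.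

How does that stand against the level of the geometry? Here, in electronic energy in the gas phase, the change from B3LYP-D3(BJ)/def2-SVP to ωB97M-V/def2-TZVP//B3LYP-D3(BJ)/def2-SVP lowers the barrier, counted from the minimum at the reactant end of the path, by 4.6 kcal/mol.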